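Let's begin with what you can read off the drawings. Your two amine boranes are `[BH3-:4][N@@H+:1](C)c1ccc(OC)cc1` and `[BH3-:4][N@@H+:1](C)c1ccccc1OC`, and each meets formaldehyde, `C=O`. What sits on the reacting atoms? N1 carries H1, a methyl group, an aryl ring and B4, while B4 carries H4 and two further hydrogens. Where is the one change? It lies on the aryl ring. In the 4-methoxyphenyl member the methoxy group stands across the ring from the carbon bonded to N1, and in the 2-methoxyphenyl member it stands on the ring carbon next to that one. It therefore sits on no atom that gains or loses a bond.

Here is the first case as drawn: `COc1ccc([N@H+:1](C)[BH3-:4])cc1.[CH2:7]=[O:6]>>COc1ccc([N:1](C)[BH2:4])cc1.[CH3:7][OH:6]`. You can see that H4-C7 and H1-O6 form, while B4-H4 and H1-N1 break.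

What would you forecast from that? The forecaster reasoned that a methoxy group across the ring would feed electron density through to N1. That density should make the hydride on B4 easier to give up. The same donation should make H1 a bit less acidic, but the forecaster judged the hydride transfer to be the more demanding part. In the 2-methoxyphenyl member the methoxy oxygen would touch H1 in the free reactant, and that contact would be lost on the way to the transition state. That oxygen should also withdraw density inductively at short range and leave the boron a little less hydridic. The forecaster expected the 4-methoxyphenyl member to have the lower barrier and expected a definite gap between the two.

In the calculation, unless something else is named, an energy here is an electronic energy at ωB97M-V/def2-TZVP on geometries from B3LYP-D3(BJ)/def2-SVP in the gas phase and a barrier is counted from the separated molecules. The blind forecast that the 4-methoxyphenyl member would have the lower barrier holds: the barrier in electronic energy above the separated molecules at ωB97M-V/def2-TZVP//B3LYP-D3(BJ)/def2-SVP in the gas phase for the 2-methoxyphenyl member, 4.2 kcal/mol, is higher than that for the 4-methoxyphenyl member, 2.7 kcal/mol. As for the size of the effect, the blind forecast of 1.5 kcal/mol for the gap by which the 4-methoxyphenyl member would lie below the other, both barriers taken in electronic energy above the separated molecules at ωB97M-V/def2-TZVP//B3LYP-D3(BJ)/def2-SVP in the gas phase, came out exactly right, which counts as a hit. How does that read from one member to the other? The barrier in electronic energy above the separated molecules at ωB97M-V/def2-TZVP//B3LYP-D3(BJ)/def2-SVP in the gas phase of the 4-methoxyphenyl member lies 1.5 kcal/mol below that of the 2-methoxyphenyl member.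

Now look at each transition state. For what comes next, by bond order is meant the Wiberg bond order in the IAO basis, by charge the IAO charge, at B3LYP-D3(BJ)/def2-SVP. Where on the path do they stand? The transition state is early in both members.

Start with the proton, H1, travelling from N1 to O6. At the transition state of the 4-methoxyphenyl member, H1-O6 and H1-N1 are about equally far along, and H1-O6 and H1-N1 are about equally far along at the transition state of the 2-methoxyphenyl member.

Then take the hydride, H4, travelling from B4 to C7. At the transition state of the 4-methoxyphenyl member, B4-H4 and H4-C7 are about equally far along, and B4-H4 and H4-C7 are about equally far along at the transition state of the 2-methoxyphenyl member.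

How do the two transfers compare? B4-H4 is further along than H1-N1 at the transition state of the 4-methoxyphenyl member, and at the transition state of the 2-methoxyphenyl member, H1-N1 is less advanced than B4-H4.

And the distances and charges? The two members are about the same in the H1-O6 distance, the H4-C7 distance, the H1-N1 distance, the B4-H4 distance, the charge on H1, the charge on N1, the charge on B4, the charge on H4, the charge on C7 and the charge on O6, all at the transition state.

Where does the step end? The reaction energy in electronic energy between the separate, relaxed molecules of the two sides at ωB97M-V/def2-TZVP//B3LYP-D3(BJ)/def2-SVP in the gas phase for the 2-methoxyphenyl member, -25.0 kcal/mol, is higher than that for the 4-methoxyphenyl member, -26.9 kcal/mol.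

And the same pair of barriers at the level of the geometries? The barrier in electronic energy above the separated molecules at B3LYP-D3(BJ)/def2-SVP in the gas phase for the 4-methoxyphenyl member, -4.8 kcal/mol, is lower than that for the 2-methoxyphenyl member, -3.4 kcal/mol.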